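How does this step run, bond by bond: `O=[C:3]=[C:5](F)F.FC(F)(F)C[C:9]#[CH:6]>>O=[C:3]1[C:5](F)(F)[C:9](CC(F)(F)F)=[CH:6]1`?

Let us begin with the bonds that have to be made. C5-C9 forms, and C3-C6 forms. On the left, C3 is the middle carbon of the ketene: it carries the oxygen and is doubly bonded to C5, and C5 carries both fluorine atoms. In the alkyne, C6 is the terminal carbon with its one hydrogen, and C9 is the inner carbon, which carries the methylene group with the trifluoromethyl group on it. So the new connections run from the fluorine-bearing carbon to the inner alkyne carbon, and from the carbon bearing the oxygen to the terminal alkyne carbon. Nothing has to break outright. C5-C3 drops to a single bond, and C6-C9, drawn triple in the alkyne, stands double in the drawn ring. The oxygen stays on C3, and the fluorine atoms stay on C5. The ring of the drawn product has four carbon atoms, and the oxygen sits outside it. The step drawn here, read from left to right, is a [2+2] cycloaddition of a ketene with an alkyne to a cyclobutenone.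

Before any number, a word on what the numbers mean. What follows is electronic energy at B3LYP-D3(BJ)/def2-SVP in the gas phase, with each barrier counted from the complex of the two partners, wherever nothing else is named. The bond orders are of Wiberg's kind, in the IAO basis.

Watch C5-C9 and C3-C6 along the way: once 1% of the stretch of the path in which the bonds change lies behind, the electronic energy at B3LYP-D3(BJ)/def2-SVP in the gas phase has come to 5.9 kcal/mol above the complex of the two partners; C5-C9 measures 2.95 Å (bond order 0.02), C3-C6 measures 2.39 Å (0.10).

Where does the transition state lie? The transition state lies at 18% of the stretch of the path in which the bonds change. The climb to it comes to a barrier of 10.1 kcal/mol in electronic energy above the complex of the two partners at B3LYP-D3(BJ)/def2-SVP in the gas phase. Beside it stands a barrier of 13.9 kcal/mol in electronic energy above the complex of the two partners at ωB97M-V/def2-TZVP//B3LYP-D3(BJ)/def2-SVP in the gas phase.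

How far have C5-C9 and C3-C6 come at that saddle point? Once 18% of the stretch of the path in which the bonds change lies behind, the electronic energy at B3LYP-D3(BJ)/def2-SVP in the gas phase has come to 10.1 kcal/mol above the complex of the two partners; C5-C9 measures 2.79 Å (bond order 0.09), C3-C6 measures 1.92 Å (0.38). Which of these two new bonds has come further at the transition state? At the transition state, C3-C6 is further along than C5-C9. And how far along is the transition state as a whole, counted in bond order? At the transition state the two forming bonds stand, on average, at 23% of their change in bond order; under 40% counts as early and over 60% as late, so it is early; the per cent of the stretch measures something else, the place on the way.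

Do C3-C6 and C5-C9 change together or one after the other? Along the path C5-C9 lags behind C3-C6. At what point of the path is each of them midway in its change? C3-C6 is half changed at 22% of the stretch of the path in which the bonds change, while C5-C9 is half changed at 62% of that stretch. The path runs in two stages through a single transition state, with no minimum between them.

Return to C5-C9 and C3-C6: once 98% of the stretch of the path in which the bonds change lies behind, the electronic energy at B3LYP-D3(BJ)/def2-SVP in the gas phase has come to 36.6 kcal/mol below the complex of the two partners; C5-C9 measures 1.68 Å (bond order 0.87), C3-C6 measures 1.49 Å (1.00). At 98% of that stretch the path is not yet at its end: the energy there lies 31.6 kcal/mol above the minimum at the product end of the path. For the whole step the calculation gives a -68.2 kcal/mol reaction energy in electronic energy between the minima at the two ends of the path at B3LYP-D3(BJ)/def2-SVP in the gas phase.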